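A: In `c1ccc[c:4](=[O:10])[nH:11]1.CC(C)(C)O[C@:3](Oc1ccccc1)([N@@H+:1]1CCN(Cc2ccccc2)[C@@H]2CCC[C@H](N3CCCC3)[C@H]21)[O-:7]>>[C@H]1([C@H]2[N:1](CCN([C@@H]2CCC1)Cc1ccccc1)[C@@:3](Oc1ccccc1)(OC(C)(C)C)[OH:7])N1CCCC1.c1c[n:11][c:4](cc1)[OH:10]`, C3 carries a tert-butoxy group, a phenoxy group, the negatively charged O7 and the positively charged ring nitrogen N1, and N1 bears H1.

B: And the other molecule, the pyridone?

A: Its ring nitrogen N11 bears H11 and is bonded to C4, and C4 carries O10 as a carbonyl oxygen.

B: Which bonds have to change?

A: O7-H11 and H1-O10 form, while N1-H1 and N11-H11 break. In kind, the step is a proton relay through 2-pyridone which converts a zwitterionic tetrahedral adduct into the neutral one.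

B: What would one expect from the structures alone?

A: The forecaster reasoned that the alkoxide O7 would be the strongest base present. It reasoned that the proton on the pyridone nitrogen would be fairly acidic. The forecaster expected H11 to be transferred further than H1 at the highest point. It pictured a contact ion pair of pyridonate and ammonium there.

B: And the height of the barrier?

A: The forecaster argued that N11-H11 would point at O7 and N1-H1 at O10 in the reactants. It concluded that the heavy atoms should need to move very little. The forecaster pictured O7-H11 close to a finished hydroxyl bond. It expected N11-H11 to be clearly stretched.

B: Let us begin with the reactant geometry.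

A: The reactant has an N1-H1 separation of 1.04 Å at the start of the path and N11-H11 measuring 1.04 Å at the path's reactant end. The saddle point shows O7-H11 of length 1.14 Å and H1-O10 at 1.51 Å and N1-H1 at 1.09 Å and N11-H11 at 1.37 Å in the transition structure.

B: And the product side?

A: There the calculation gives O7-H11 at 0.99 Å at the path's end and H1-O10 measuring 1.01 Å at the product end of the path.

B: What about the two distances at the saddle point that were forecast?

A: On the oxygen side, the blind forecast of 1.07 Å for O7-H11 at the transition state is 0.07 Å shorter than the calculated value. The forecast of 1.48 Å for N11-H11 is 0.11 Å longer than the calculated value.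

B: How far has each bond changed at the saddle point?

A: Bond orders are Wiberg values, taken from GFN2-xTB. For the bonds to H11, the optimised structure shows a bond order of 0.52 for O7-H11 in the transition structure and a bond order of 0.35 for N11-H11. For the bonds to H1, it has a bond order of 0.72 for N1-H1 and a bond order of 0.18 for H1-O10.

B: And the two carbon-oxygen bonds beside them?

A: Those come to a bond order of 1.13 for C3-O7 and a bond order of 1.39 for O10-C4.

B: Now the energy. How high is the saddle point?

A: OrbMol v2 (a neural network potential) gave the energies and coordinates. The zero is the minimum on the reactant side, in gas-phase electronic energy, except where stated; at the reactant end the molecules lie together as one complex. The climb comes out as a 6.1 kcal/mol barrier. The blind guess of 4.0 kcal/mol for the barrier lies 2.1 kcal/mol under the calculated value. The path was followed from one initial conformer.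

B: And where do the products lie?

A: The calculation puts them at a reaction energy of 1.0 kcal/mol from one end of the path to the other, the products lying together as one complex. The potential was fitted to ωB97M-V in def2-TZVPD. A correction fitted to DFT on related steps lowered the energy of the saddle point by three tenths of a kcal/mol.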